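The bonds that have to be made and broken are read from the reaction as drawn, `Oc1ccc(/[CH:4]=[CH:7]/[CH:2]=[CH:9]\[CH:5]=[CH2:3])cc1>>Oc1ccc([C@H:4]2[CH2:3][CH:5]=[CH:9][CH:2]=[CH:7]2)cc1`. As drawn, from left to right, this step is a 6 pi electrocyclic ring closure. The reactant is an open chain of six carbons, running C4, C7, C2, C9, C5, C3, with double bonds at C7-C4, C9-C2 and C3-C5 and single bonds at C2-C7 and C5-C9. The two chain ends differ. C3 is an unsubstituted methylene carbon bearing two hydrogens. C4 bears one hydrogen and a benzene ring, and that ring carries a hydroxy group para to the chain. The four inner carbons, C7, C2, C9 and C5, each bear one hydrogen and no other group. The drawn configurations are trans at C7-C4, with the benzene ring and C2 on opposite sides, and cis at C9-C2, with C7 and C5 on the same side. One new bond forms, C3-C4, and it joins the two ends of the chain. No bond breaks outright. C3-C5, C9-C2 and C7-C4 each drops to a single bond, while C5-C9 and C2-C7 each rises to a double bond. The benzene ring and its hydroxy group take no part in these changes. The product is a six-membered carbocycle, a cyclohexadiene, whose two double bonds are C5-C9 and C2-C7. C3 is now a ring methylene carbon, and C4 is a stereocentre bearing one hydrogen, the hydroxy-substituted benzene ring, C3 and C7.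
Barriers from the reactant at its lowest located minimum, in electronic energy, in the gas phase, on geometries optimised at B3LYP-D3(BJ)/def2-SVP. The barrier of this step: 31.4 kcal/mol at B3LYP/def2-SVP; 28.3 kcal/mol at B3LYP-D3(BJ)/def2-SVP; the move, -3.1 kcal/mol. Eight of ten of the 171 steps of its class computed alike show a move between -3.3 kcal/mol and -1.0 kcal/mol, with a median of -1.5 kcal/mol: this step lies inside that span. A next step of this class computed alike: its barrier at B3LYP/def2-SVP plus the class's median, give or take 1.8 kcal/mol, is what to expect at B3LYP-D3(BJ)/def2-SVP: it held in eight of ten or more of these steps. Tried on this step: 29.9 kcal/mol expected, 28.3 kcal/mol found at B3LYP-D3(BJ)/def2-SVP: off by 1.6 kcal/mol, inside the allowance.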